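On seeing the structures the forecaster thought of a slow reaction. Before that can be tested, it has to be clear what reacts with what, and the drawing says so: `Clc1ccccc1[N:3]=[N+:1]=[N-:7].FC(F)C[C:5]#[CH:4]>>FC(F)C[c:5]1[n:7][n:1][n:3](-c2ccccc2Cl)[cH:4]1`. The step drawn here, read from left to right, is a 1,3-dipolar cycloaddition of an azide to an alkyne. Partner A is `[N-:7]=[N+:1]=[N:3]c1ccccc1Cl`, which bears N1, N3 and N7, and partner B is `[CH:4]#[C:5]CC(F)F`, which bears C4 and C5.

The product holds a five-membered ring of three nitrogens and two carbons. N3 carries the ortho-chlorophenyl ring, C5 carries the difluoroethyl chain, and C4 keeps its hydrogen. The bonds N3-C4 and N7-C5 form.

What can anyone say from these drawings alone? The first question is how high the barrier should be. The forecaster reasoned that neither partner was strongly activated. It expected the difluoromethyl group to lower the alkyne orbitals only mildly, because that group would stand one carbon removed from the triple bond. The forecaster thought that the ortho-chlorophenyl ring would do little more for the azide. The forecaster argued that entropy would add to the electronic barrier, counted from a weakly bound complex of the two partners.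

The second question is what the transition state should look like. The forecaster expected both forming bonds to be long and the triple bond only beginning to bend. It expected N3-C4 to be the shorter of the two, because C4 should have the larger orbital coefficient and should be the more open carbon. N7-C5 should stay the longer bond. The forecaster reasoned that the large energy release on forming the ring would push the transition state toward the reactant side. It concluded that the transition state would be early.

What can test these claims? Every figure needs its terms stated at the start: the level is ωB97M-V/def2-TZVP//B3LYP-D3(BJ)/def2-SVP in the gas phase, the energies are given in free energy (low modes after Grimme, 1 atm) and a barrier is counted from the complex of the two partners, unless something else is named.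

What does it cost to bring the two partners into the shape they have at the saddle point? The electronic distortion energy of partner B at B3LYP-D3(BJ)/def2-SVP in the gas phase, 8.2 kcal/mol, is smaller than that of partner A, 18.1 kcal/mol. What do the distorted partners recover from each other? The calculation gives an electronic interaction energy of -13.8 kcal/mol between the two distorted partners at the transition state at B3LYP-D3(BJ)/def2-SVP in the gas phase. Do those three figures close the account? The 18.1 kcal/mol of electronic energy to distort partner A, the 8.2 kcal/mol of electronic energy to distort partner B and the electronic interaction energy of -13.8 kcal/mol between them add up to the barrier of 12.5 kcal/mol in electronic energy above the separated molecules at B3LYP-D3(BJ)/def2-SVP in the gas phase. Which pair of frontier orbitals stands closest? The gap from the HOMO of partner B to the LUMO of partner A at B3LYP-D3(BJ)/def2-SVP, 6.5 eV, is smaller than the gap from the HOMO of partner A to the LUMO of partner B at B3LYP-D3(BJ)/def2-SVP, 7.1 eV.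

What, then, is the height of the barrier? The calculation has a barrier of 25.1 kcal/mol in free energy (low modes after Grimme, 1 atm) above the complex of the two partners at ωB97M-V/def2-TZVP//B3LYP-D3(BJ)/def2-SVP in the gas phase. The blind forecast of 27.5 kcal/mol for the barrier in free energy (low modes after Grimme, 1 atm) above the complex of the two partners at ωB97M-V/def2-TZVP//B3LYP-D3(BJ)/def2-SVP in the gas phase proved 2.4 kcal/mol too high.

Height is one thing and geometry is another. How far apart are the reacting atoms at the saddle point? The optimised structure has N3-C4 at 2.18 Å at the transition state. The forecast of 2.18 Å for N3-C4 proved exactly right, which counts as a hit. Then the other new bond: the same structure has N7-C5 at 2.16 Å. The forecast of 2.30 Å for N7-C5 proved 0.14 Å too long, which counts as a hit. For comparison, the finished ring has N3-C4 at 1.36 Å at the product end of the path and N7-C5 at 1.37 Å.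

A distance alone leaves open how much bonding exists. A second measure is needed: charges are IAO charges and bond orders are Wiberg bond orders in the IAO basis, at B3LYP-D3(BJ)/def2-SVP. The saddle point carries a bond order of 0.28 for N3-C4 at the transition state and a bond order of 0.31 for N7-C5. What remains of the old multiple bonds? The same point has a bond order of 2.11 for N1-N7 and a bond order of 2.53 for C4-C5. Has charge passed between the partners? Partner A has taken up 0.03 e of charge at the transition state, and partner B has given up 0.03 e of charge at the transition state.

One thing is still open: how far have the new bonds come? N3-C4 has made 22% of its change in bond order at the transition state, and N7-C5 has made 23% of its change in bond order. N7-C5 and N3-C4 are about equally far along at the transition state, with a synchronicity of 0.98 at the transition state. The two forming bonds have made 23% of their change in bond order on average at the transition state. The blind forecast that the transition state would be early holds: this is an early transition state.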